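Bonds to make and break, reading `CC(=O)N(C)[C:4](/[CH:5]=[N:6]/C)=[N+:7]=[N-:2]>>CC(=O)N(C)[c:4]1[cH:5][n:6](C)[n:2][n:7]1`: N6-N2 is the one new bond, and it is the only change of connectivity. As drawn, from left to right, this step is a ring closure of an alpha-diazoimine to a 1,2,3-triazole. Note to self on the left side: the reactant is one open-chain molecule, with a diazo group (C4 its carbon, N7 its central nitrogen, N2 its terminal nitrogen) and an imine (C5 its carbon, N6 its nitrogen). As drawn, N7 has a formal positive charge and N2 a formal negative charge. The chain between the two reacting ends runs N2, N7, C4, C5, N6, so joining N2 to N6 closes a ring on those atoms. The right side is again one molecule, with a five-membered ring and no formal charges. N2 now stands between N6 and N7. C5-C4 rises to a double bond in the drawn product, and N6-C5 drops to a single bond. The double bond from the diazo carbon to its nitrogen is drawn single on the product side. Substituents at the reacting atoms: C4 carries an amide nitrogen bearing a methyl group and an acetyl group, C5 carries one hydrogen, and N6 carries a methyl group. Everything here is at B3LYP-D3(BJ)/def2-SVP in the gas phase, the geometries and harmonic frequencies too; for both reaction energies the reactant side's energy is taken off the product side's: a difference between the reactant and the product, each at its lowest located minimum; throughout this class one molecule becomes another. A correction of +2.6 kcal/mol leads from this step's reaction energy of -28.1 kcal/mol in electronic energy to -25.5 kcal/mol with zero-point energy. The correction is a change in zero-point energy, the energy that every vibration keeps even at absolute zero: no molecule is gained or lost here, so the correction reflects stiffer or softer vibrations, not more or fewer of them. Leaving the class aside and counting all 14,077 computed steps in which one molecule becomes another, none larger than 26 non-hydrogen atoms, the corrections have their median at 0.0 kcal/mol; -0.9 kcal/mol to +1.8 kcal/mol holds four in five; for any such step of a class not counted here the electronic reaction energy stands as the estimate; margin 1.8 kcal/mol. The 92 steps counted for this class have their median correction at +2.1 kcal/mol, and four in five of the corrections lie between +1.8 kcal/mol and +2.5 kcal/mol; the step told here stands over that range. For a further step of the class: add 2.1 kcal/mol to its electronic reaction energy to obtain the one with zero-point energy; margin 0.4 kcal/mol (how far that range reaches from its median); neither margin says how accurate a reaction energy is at this level: each measures the spread of the correction. On this step the coarser rule adds nothing: -28.1 kcal/mol against -25.5 kcal/mol computed, 2.6 kcal/mol apart, outside the coarser rule's margin of 1.8 kcal/mol. By the class's median, -28.1 kcal/mol plus 2.1 kcal/mol, the estimate for this step is -26.0 kcal/mol: a gap of 0.5 kcal/mol to the computed -25.5 kcal/mol, outside the class's margin of 0.4 kcal/mol; here the class's rule comes nearer.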